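Let's put the step on the board: `O=[C:9]=[C:6](Cl)Cl.CC(C)(F)[C:1]#[CH:5]>>CC(C)(F)[C:1]1=[CH:5][C:6](Cl)(Cl)[C:9]1=O`. Read the groups off the drawing. C6 carries two chlorine atoms and is double-bonded to C9, and C9 carries the oxygen. On the other partner, C5 carries a hydrogen, and its neighbour C1 carries a carbon with two methyl groups and a fluorine. As drawn, from left to right, this step is a [2+2] cycloaddition of a ketene with an alkyne to a cyclobutenone. Which bonds change? Two bonds form, C6-C5 and C9-C1, while C6-C9 drops to a single bond and C1-C5 drops from a triple to a double bond. The product holds a ring of four carbon atoms.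

How high is the barrier, then? And what do you quote, when one saddle point carries several numbers? Does the kind of energy move it? Does the level? Unless something else is named, an energy here is an electronic energy at ωB97M-V/def2-TZVP on geometries from B3LYP-D3(BJ)/def2-SVP in the gas phase and a barrier is counted from the separated molecules. For this saddle point the calculation gives a barrier that comes to 17.4 kcal/mol above the separated molecules, in electronic energy at ωB97M-V/def2-TZVP//B3LYP-D3(BJ)/def2-SVP in the gas phase.

Now go through the kinds of energy. Zero-point energy is the vibrational energy that a molecule holds even in its lowest state. With that term included, you arrive at a barrier that comes to 17.6 kcal/mol above the separated molecules, in electronic energy with zero-point energy at ωB97M-V/def2-TZVP//B3LYP-D3(BJ)/def2-SVP in the gas phase. What about enthalpy? There you find a barrier that comes to 17.3 kcal/mol above the separated molecules, in enthalpy at ωB97M-V/def2-TZVP//B3LYP-D3(BJ)/def2-SVP in the gas phase. Free energy is the next kind, and here the saddle point carries a barrier that comes to 30.0 kcal/mol above the separated molecules, in free energy (harmonic, 1 atm) at ωB97M-V/def2-TZVP//B3LYP-D3(BJ)/def2-SVP in the gas phase. Treat the low modes after Grimme and you read a barrier that comes to 31.0 kcal/mol above the separated molecules, in free energy (low modes after Grimme, 1 atm) at ωB97M-V/def2-TZVP//B3LYP-D3(BJ)/def2-SVP in the gas phase. Now go back to the harmonic treatment and change the standard state: the figure becomes a barrier that comes to 28.1 kcal/mol above the separated molecules, in free energy (harmonic, 1 M) at ωB97M-V/def2-TZVP//B3LYP-D3(BJ)/def2-SVP in the gas phase. With the Grimme treatment and that standard state, you have a barrier that comes to 29.1 kcal/mol above the separated molecules, in free energy (low modes after Grimme, 1 M) at ωB97M-V/def2-TZVP//B3LYP-D3(BJ)/def2-SVP in the gas phase.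

Next, hold the structures still and vary the level. One set of structures, the saddle point and the minima on both sides as optimised at B3LYP-D3(BJ)/def2-SVP, gives a barrier in electronic energy above the separated molecules in the gas phase of 10.7 kcal/mol at B3LYP-D3(BJ)/def2-SVP, 17.6 kcal/mol at B3LYP/6-31G(d), 8.0 kcal/mol at PBE0-D3(BJ)/def2-SVP, 16.3 kcal/mol at ωB97X-D/6-311+G(d,p) and 17.4 kcal/mol at ωB97M-V/def2-TZVP. What does each change do against the level of the geometries? In electronic energy in the gas phase, the change from B3LYP-D3(BJ)/def2-SVP to B3LYP/6-31G(d)//B3LYP-D3(BJ)/def2-SVP raises the barrier, counted from the separated molecules, by 6.9 kcal/mol. Take the next one: in electronic energy in the gas phase, the change from B3LYP-D3(BJ)/def2-SVP to PBE0-D3(BJ)/def2-SVP//B3LYP-D3(BJ)/def2-SVP lowers the barrier, counted from the separated molecules, by 2.7 kcal/mol. And the third: in electronic energy in the gas phase, the change from B3LYP-D3(BJ)/def2-SVP to ωB97X-D/6-311+G(d,p)//B3LYP-D3(BJ)/def2-SVP raises the barrier, counted from the separated molecules, by 5.6 kcal/mol.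

Where does the step lead? It shows a reaction energy of -54.0 kcal/mol between the minima at the two ends of the path, in electronic energy at ωB97M-V/def2-TZVP//B3LYP-D3(BJ)/def2-SVP in the gas phase. It also shows a reaction energy of -53.7 kcal/mol between the minima at the two ends of the path, in electronic energy at B3LYP-D3(BJ)/def2-SVP in the gas phase.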